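The forecaster could see the structures, the bonds that change, the level and the medium, and it could see no number of the calculation. A sceptic should ask what such a view can support, so here is the step as drawn: `C/[C:2](=[CH:3]/[C:5](c1ccc(C(F)(F)F)cc1)=[O:1])[O:9][CH:4]=O>>C[C:2](/[CH:3]=[C:5](/c1ccc(C(F)(F)F)cc1)[O:1][CH:4]=O)=[O:9]`. As drawn, from left to right, this step is a 1,5-shift of an acyl group between the two oxygens of an enol ester of a 1,3-dicarbonyl compound.

Reading the drawing comes at no cost. In the reactant the formyl carbon C4 sits on O9, and O9 sits on C2, which also bears a methyl group. C2 is joined through C3 to C5. C5 carries the ketone oxygen O1 and the aryl ring with its trifluoromethyl group. On going across, O1-C4 forms and O9-C4 breaks. In the drawing C2-O9 rises to a double bond, O1-C5 drops to a single bond, C5-C3 rises to a double bond and C3-C2 drops to a single bond.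

From these structures one would expect C4 to pass from O9 to O1 in a concerted move. The forecaster reasoned that the two ends of the shift were alike and expected a central transition state. Both bonds to C4 should be partly made at the saddle point, and both should be stretched beyond a normal ester bond. The forecaster thought that the trifluoromethyl group would make O1 a slightly weaker nucleophile toward C4. That weakness should leave the forming bond somewhat longer than the breaking one, and it should raise the barrier a little. The forecaster reasoned that the formyl carbon would be the most electrophilic of the simple esters, and that this would keep the barrier in check.

What, then, has to be known? The lengths around C4 at the saddle point come up for checking now, beginning with the bond that forms. The path ends with O1-C4 at 1.38 Å at the product end of the path, and the optimised saddle point has O1-C4 at 1.68 Å at the transition state. The forecast of 1.92 Å for O1-C4 was 0.24 Å too long. On the side of the bond that breaks, the calculation has O9-C4 at 1.37 Å at the reactant end of the path, and then O9-C4 at 1.68 Å at the transition state. The forecast of 1.86 Å for O9-C4 was 0.18 Å too long.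

A length alone leaves a question open: how far has each bond come in its own change? The bond orders are of Wiberg's kind, in the IAO basis and the charges are IAO charges, at B3LYP-D3(BJ)/def2-SVP. The saddle point shows O1-C4 with a bond order of 0.53 at the transition state and O9-C4 with a bond order of 0.53. O1-C4 has made 53% of its change in bond order, and O9-C4 has made 49% of its change in bond order. On average the two forming and breaking bonds stand at 51% of their change in bond order, with a synchronicity of 0.96 at the transition state. O1-C4 and O9-C4 are about equally far along at the transition state. The blind forecast that the transition state would be central holds: this is a central transition state.

What of the atoms between the two oxygens? At the oxygen ends of the chain the calculation has O1-C5 with a bond order of 1.35 at the transition state and C2-O9 with a bond order of 1.39. Along the carbons the structure carries C5-C3 with a bond order of 1.35 and C3-C2 with a bond order of 1.35.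

Charge is the next thing to ask about, on the migrating carbon and its two oxygens. The path starts from a charge of -0.43 e on O1 at the reactant end of the path, a charge of -0.32 e on O9 and a charge of 0.42 e on C4. The saddle point carries a charge of -0.37 e on O1 at the transition state, a charge of -0.37 e on O9 and a charge of 0.42 e on C4.

One question remains: what does all this cost? Barriers are counted from the reactant at its lowest located minimum; unless something else is named they are given in electronic energy, in the gas phase, at B3LYP-D3(BJ)/def2-TZVP//B3LYP-D3(BJ)/def2-SVP. Between the two sides the calculation finds a 0.0 kcal/mol reaction energy in electronic energy between the separate, relaxed molecules of the two sides at B3LYP-D3(BJ)/def2-TZVP//B3LYP-D3(BJ)/def2-SVP in the gas phase. The price of reaching the saddle point is a 10.0 kcal/mol barrier in electronic energy above the reactant at its lowest located minimum at B3LYP-D3(BJ)/def2-TZVP//B3LYP-D3(BJ)/def2-SVP in the gas phase. The blind forecast of 26.0 kcal/mol for the barrier in electronic energy above the reactant at its lowest located minimum at B3LYP-D3(BJ)/def2-TZVP//B3LYP-D3(BJ)/def2-SVP in the gas phase was 16.0 kcal/mol too high.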